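`Cl[C:5]1=[CH:2]C[CH:7]=[CH:8]1.N#C[CH:1]=[CH2:4]`

I start with the ring of atoms in which the bonds change. At the saddle point the reacting atoms form a ring of six: C1, C2, C5, C8, C7, C4. I fix who brings what. The diene `Cl[C:5]1=[CH:2]C[CH:7]=[CH:8]1` brings C2, C5, C8 and C7. The alkene `N#C[CH:1]=[CH2:4]` brings C1 and C4.

Now the substituents. The chlorine stands on C5. The cyano group stands on C1. C4 is a methylene end. Good, that is settled.

Next, the bonds. C2-C1 forms. C7-C4 forms. That makes two new bonds. C2-C5 drops to a single bond. C8-C7 drops to a single bond. C1-C4 drops to a single bond. C5-C8 rises to a double bond. The product is `N#C[C@H:1]1[C@H:2]2C[C@H:7]([CH:8]=[C:5]2Cl)[CH2:4]1`, a bicycle with the chlorine still on C5 and the cyano group still on C1. The approach is exo.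

I move on to the energies, and I need a convention: barriers are counted from the separated molecules; unless something else is named they are given in electronic energy, in the gas phase, at B3LYP-D3(BJ)/def2-SVP. The saddle point and the minima on both sides were optimised at B3LYP-D3(BJ)/def2-SVP. Every other level is a single point on those structures.

How high is the climb at the geometry's own level? The calculation gives a barrier of 8.8 kcal/mol in electronic energy above the separated molecules at B3LYP-D3(BJ)/def2-SVP in the gas phase. And what does the step release there? I note a -29.3 kcal/mol reaction energy in electronic energy between the separate, relaxed molecules of the two sides at B3LYP-D3(BJ)/def2-SVP in the gas phase.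

What does the other basis set with the same functional give? The single points yield a barrier of 12.2 kcal/mol in electronic energy above the separated molecules at B3LYP-D3(BJ)/def2-TZVP//B3LYP-D3(BJ)/def2-SVP in the gas phase. As for the shift, set against B3LYP-D3(BJ)/def2-SVP, B3LYP-D3(BJ)/def2-TZVP//B3LYP-D3(BJ)/def2-SVP raises the barrier, counted from the separated molecules, by 3.4 kcal/mol, both in electronic energy in the gas phase. The two sides are then separated by a -23.0 kcal/mol reaction energy in electronic energy between the separate, relaxed molecules of the two sides at B3LYP-D3(BJ)/def2-TZVP//B3LYP-D3(BJ)/def2-SVP in the gas phase.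

One level is left. What does it give for the same climb? Here I find a barrier of 10.4 kcal/mol in electronic energy above the separated molecules at M06-2X/6-31G(d)//B3LYP-D3(BJ)/def2-SVP in the gas phase. For the two sides it comes with a -35.4 kcal/mol reaction energy in electronic energy between the separate, relaxed molecules of the two sides at M06-2X/6-31G(d)//B3LYP-D3(BJ)/def2-SVP in the gas phase. For the shift, set against B3LYP-D3(BJ)/def2-SVP, M06-2X/6-31G(d)//B3LYP-D3(BJ)/def2-SVP raises the barrier, counted from the separated molecules, by 1.6 kcal/mol, both in electronic energy in the gas phase. Outside that comparison, ωB97M-V/def2-TZVP, which benchmarks usually find more accurate, gives this step a barrier of 14.2 kcal/mol and a reaction energy of -32.1 kcal/mol on the same geometries.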